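`COC(OC)[C:6]1=[CH:2][CH:1]=[CH:5][C@@H:9]1[B:8](C)C>>COC(OC)[C:6]1=[CH:9][C@@H:5]([B:8](C)C)[CH:1]=[CH:2]1`

`C[B:8](C)[C@H:9]1[CH:5]=[CH:1][CH:2]=[C:6]1C1CC1>>C[B:8](C)[C@@H:5]1[CH:9]=[C:6](C2CC2)[CH:2]=[CH:1]1`

Read from left to right, both reactions drawn here are of one class: each is a [1,5]-sigmatropic shift of a boryl group around a cyclopentadiene ring.

Same in the dimethoxymethyl member and the cyclopropyl member: a five-membered carbon ring with two ring double bonds, and a dimethylboryl group on the one saturated ring carbon. That carbon is C9, which also carries a hydrogen, and the boron is B8. In each reaction one bond forms, B8-C5, and one breaks, B8-C9. C5 and C9 are direct neighbours in the ring. Inside the ring, C2-C6 drops to a single bond and C5-C1 drops to a single bond, while C9-C6 rises to a double bond and C1-C2 rises to a double bond. The one change is the group on C6: dimethoxymethyl in the dimethoxymethyl member, cyclopropyl in the cyclopropyl member. The dimethoxymethyl group is a single carbon bearing two methoxy groups and a hydrogen, and the cyclopropyl group is a three-membered carbon ring attached through one of its corners. C6 sits next to C9, the atom whose bond to boron breaks, and two ring bonds from C5. Each product is an isomer of its reactant: again a cyclopentadiene, now with the dimethylboryl group and a hydrogen on C5, and with the varied group still on C6.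

A barrier means, for both members, the height above the reactant at its lowest located minimum; the geometries come from the gas phase for both media; all barriers here are electronic energies from one level, B3LYP-D3(BJ)/def2-SVP; gaps of 1.0 kcal/mol or less are left uncalled.

In the gas phase the calculation gives 6.3 kcal/mol for the dimethoxymethyl member and 3.6 kcal/mol for the cyclopropyl member: the cyclopropyl member has the lower barrier, by 2.7 kcal/mol.

For the dimethoxymethyl member the barrier in a conductor-like polarizable continuum model of acetonitrile is 6.8 kcal/mol, for the cyclopropyl member it is 3.7 kcal/mol: the two lie 3.1 kcal/mol apart, and the cyclopropyl member has the lower barrier.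

With the change of medium the dimethoxymethyl member's barrier moves by +0.5 kcal/mol and the cyclopropyl member's by +0.1 kcal/mol; the gap, the cyclopropyl member's barrier less the dimethoxymethyl member's, goes from -2.7 kcal/mol to -3.1 kcal/mol: a move of 0.4 kcal/mol.

For the 71 pairs counted in this class, which 53 reactions make up, a gap moves by 0.2 kcal/mol in the median where a barrier moves by 0.1 kcal/mol (sizes alone), and by 0.9 kcal/mol or less in eight pairs of ten; among the 45 pairs with a called gap in the gas phase the order is the same in the conductor-like model of acetonitrile for 30, the other way round for none and too close to call for 15; this pair is among those counted.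

If a further pair of this class is in question, what the gap is in the gas phase serves as the estimate in the conductor-like model of acetonitrile, and eight of ten stay within 0.9 kcal/mol of that; a barrier's own median move, 0.1 kcal/mol, does not exceed a gap's 0.2 kcal/mol; how true the continuum model is lies outside these numbers.

Worked on this pair: a move of 0.4 kcal/mol, within the allowance of 0.9 kcal/mol; the order of the two holds, with the cyclopropyl member the lower in the gas phase as in the conductor-like model of acetonitrile.

How often such an estimate holds was counted on some computed cases of the class; for further cases it may hold less often.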